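The bonds to be made can be read from `FC(F)(F)c1ccc([C:9]#[N+:5][CH2-:2])cc1.FC(F)(F)[C:7]#[N:1]>>FC(F)(F)c1ccc([C:9]2=[N:5][CH2:2][N:1]=[C:7]2C(F)(F)F)cc1`: C9-C7 and C2-N1 are the two that form, and no bond is drawn as breaking. C7-N1 and C9-N5 are each a triple bond on the left and a double bond on the right.

Which atoms meet, and what do they carry? On the left, C9 bears the aryl ring with its trifluoromethyl group, N5 has the formal plus charge, and C2 is the methylene end with the formal minus charge. In the other molecule, C7 bears a trifluoromethyl group and N1 is the cyano nitrogen. C9 meets C7 and C2 meets N1, so the chain of C9, N5 and C2 closes onto the cyano group. The product is a five-membered ring of C9, N5, C2, N1 and C7, with C2 as its methylene carbon. The step drawn here, read from left to right, is a 1,3-dipolar cycloaddition of a nitrile ylide to a cyano group.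

Where does the energy of this step come from in the calculation? The saddle point and the minima on both sides were optimised at B3LYP-D3(BJ)/def2-SVP, and every other level is a single point on those geometries. How high is the barrier at each level, and how far does each figure stand from the one at the geometry's own level? The setting, unless another is named: electronic energy, B3LYP-D3(BJ)/def2-SVP, the gas phase, with a barrier measured from the complex of the two partners.

What does going to another level do to the barrier? Take the levels one name at a time. To begin, in electronic energy in the gas phase, the change from B3LYP-D3(BJ)/def2-SVP to B3LYP/6-31G(d)//B3LYP-D3(BJ)/def2-SVP raises the barrier, counted from the complex of the two partners, by 1.1 kcal/mol. Two of the remaining levels carry one functional name and differ in basis set, and they stand side by side here. In electronic energy in the gas phase, the change from B3LYP-D3(BJ)/def2-SVP to ωB97X-D/def2-SVP//B3LYP-D3(BJ)/def2-SVP raises the barrier, counted from the complex of the two partners, by 1.3 kcal/mol. In electronic energy in the gas phase, the change from B3LYP-D3(BJ)/def2-SVP to ωB97X-D/6-311+G(d,p)//B3LYP-D3(BJ)/def2-SVP raises the barrier, counted from the complex of the two partners, by 1.2 kcal/mol. Finally, in electronic energy in the gas phase, the change from B3LYP-D3(BJ)/def2-SVP to M06-2X/def2-TZVP//B3LYP-D3(BJ)/def2-SVP raises the barrier, counted from the complex of the two partners, by 1.9 kcal/mol.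

That settles the shifts. What are the barriers themselves? The order of levels stays as it was. The calculation starts from a 2.3 kcal/mol barrier at B3LYP-D3(BJ)/def2-SVP in the gas phase, in electronic energy, above the complex of the two partners. Next stands a 3.4 kcal/mol barrier at B3LYP/6-31G(d)//B3LYP-D3(BJ)/def2-SVP in the gas phase, in electronic energy, above the complex of the two partners. Then comes a 3.6 kcal/mol barrier at ωB97X-D/def2-SVP//B3LYP-D3(BJ)/def2-SVP in the gas phase, in electronic energy, above the complex of the two partners. Beside it stands a 3.5 kcal/mol barrier at ωB97X-D/6-311+G(d,p)//B3LYP-D3(BJ)/def2-SVP in the gas phase, in electronic energy, above the complex of the two partners. The series closes with a 4.2 kcal/mol barrier at M06-2X/def2-TZVP//B3LYP-D3(BJ)/def2-SVP in the gas phase, in electronic energy, above the complex of the two partners.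

One question remains: how much energy separates the two ends of the path, the complex and the five-membered ring? The series opens with a -63.0 kcal/mol reaction energy at B3LYP-D3(BJ)/def2-SVP in the gas phase, in electronic energy, between the minima at the two ends of the path. Next stands a -62.6 kcal/mol reaction energy at B3LYP/6-31G(d)//B3LYP-D3(BJ)/def2-SVP in the gas phase, in electronic energy, between the minima at the two ends of the path. Then comes a -71.5 kcal/mol reaction energy at ωB97X-D/def2-SVP//B3LYP-D3(BJ)/def2-SVP in the gas phase, in electronic energy, between the minima at the two ends of the path. Beside it stands a -68.9 kcal/mol reaction energy at ωB97X-D/6-311+G(d,p)//B3LYP-D3(BJ)/def2-SVP in the gas phase, in electronic energy, between the minima at the two ends of the path. The series closes with a -64.4 kcal/mol reaction energy at M06-2X/def2-TZVP//B3LYP-D3(BJ)/def2-SVP in the gas phase, in electronic energy, between the minima at the two ends of the path.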